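`COC(=O)[C@@:1]12[C@H]([N+](=O)[O-])C[C@@H:4]([CH:2]=[CH:8]1)[O:5][C:6]2=O`

C1 carries the methyl ester group, and the ring carbon next to it carries the nitro group. C1 is also bonded to C6, the carbonyl carbon of the lactone bridge, and to C8, one end of the ring double bond. The other end of that double bond is C2, and C2 is bonded to C4. C4 holds the ring oxygen O5 and a ring methylene group, and that methylene links back to the carbon with the nitro group. So the lactone bridge runs C1, C6, O5, C4, and the two bridgehead carbons are C1 and C4.

The step as drawn is `COC(=O)[C@@:1]12[C@H]([N+](=O)[O-])C[C@@H:4]([CH:2]=[CH:8]1)[O:5][C:6]2=O>>COC(=O)[C:1]1=[CH:8][CH:2]=[CH:4]C[C@H]1[N+](=O)[O-].O=[C:6]=[O:5]`. The step drawn here, read from left to right, is a retro-Diels-Alder loss of carbon dioxide from the bicyclic adduct of a 2-pyrone and an alkene.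

C1-C6 and C4-O5 break, and C6 goes off with O5 and its own carbonyl oxygen as carbon dioxide. In that molecule O5-C6 rises to a double bond. In the ring that stays, C1-C8 rises to a double bond, C2-C4 rises to a double bond, and C8-C2 drops to a single bond. The ester group stays on C1, and the nitro group stays on its own carbon.

The numbers need a footing. Here the level is B3LYP-D3(BJ)/def2-SVP in the gas phase and the energies are given in electronic energy, unless something else is named; a barrier is counted from the minimum at the reactant end of the path. For the bonds, charges are IAO charges and bond orders are Wiberg bond orders in the IAO basis.

The two bonds to watch are C1-C6 and C4-O5, the ones that tie the lactone bridge to the ring. How long are C1-C6 and C4-O5 at a point on the climb? 27% into the stretch of the path in which the bonds change, the electronic energy at B3LYP-D3(BJ)/def2-SVP in the gas phase stands at 21.4 kcal/mol above the minimum at the reactant end of the path; C1-C6 is 1.70 Å long (bond order 0.75), C4-O5 is 1.86 Å long (0.63).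

Now the top of the path. Where does the transition state lie? The transition state lies at 49% of the stretch of the path in which the bonds change. How far have the two breaking bonds gone there? The two breaking bonds have made 53% of their change in bond order at the transition state, on average: by that measure (under 40% early, over 60% late) it is central; where it lies on the way, in per cent of the stretch, is another measure. How high does that transition state stand? The calculation gives a 29.2 kcal/mol barrier in electronic energy above the minimum at the reactant end of the path at B3LYP-D3(BJ)/def2-SVP in the gas phase. Beside it stands a 36.1 kcal/mol barrier in electronic energy above the minimum at the reactant end of the path at ωB97M-V/def2-TZVP//B3LYP-D3(BJ)/def2-SVP in the gas phase. The path has a single stage.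

Beyond the transition state, C6 and O5 are the atoms to look at, with C1 and C4 as the carbons they are parting from. 77% into the stretch of the path in which the bonds change, the electronic energy at B3LYP-D3(BJ)/def2-SVP in the gas phase stands at 18.0 kcal/mol above the minimum at the reactant end of the path; C1-C6 is 2.20 Å long (bond order 0.17), C4-O5 is 2.22 Å long (0.09). At 77% of that stretch the path is not yet at its end: the energy there lies 35.9 kcal/mol above the minimum at the product end of the path. The full step carries a -17.9 kcal/mol reaction energy in electronic energy between the minima at the two ends of the path at B3LYP-D3(BJ)/def2-SVP in the gas phase.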